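On the left of `CC(C)[C-:6]([N+:4]#[C:8]C)[C:5](C)=[O:1]>>CC(C)[c:6]1[n:4][c:8](C)[o:1][c:5]1C`, C6 carries an isopropyl group and stands between N4 and the carbonyl carbon C5, C5 carries a methyl group, and C8, on the other side of N4, carries a methyl group too. The step drawn here, read from left to right, is a ring closure of a C-acyl nitrile ylide to an oxazole. The reactant is an open chain with a formal negative charge on C6 and a formal positive charge on N4. N4 is tied to C8 by a triple bond, and C5 holds O1 by a double bond. O1 and C8 are the two ends of the five-atom chain O1, C5, C6, N4, C8. The new bond C8-O1 forms between those ends and closes a five-membered ring. In a drawing of that ring with localised bonds, C5-O1 drops to a single bond, C6-C5 rises to a double bond, and C8-N4 goes from triple to double. C8 now bears N4, O1 and its methyl group, O1 bears C5 and C8, and the product is neutral, with both formal charges gone. Electronic energies in the gas phase, barriers from the reactant at its lowest located minimum; both levels on geometries from B3LYP-D3(BJ)/def2-SVP. -1.4 kcal/mol: by so much this step's barrier moves from B3LYP-D3(BJ)/def2-SVP, 4.5 kcal/mol, to ωB97M-V/def2-TZVP, 3.1 kcal/mol. In its class, 53 steps computed alike, the same change comes to -1.0 kcal/mol in the median and to between -2.0 kcal/mol and -0.1 kcal/mol in eight of ten: this step lies inside that span. What carries over to a next step computed alike is the barrier at B3LYP-D3(BJ)/def2-SVP plus the class's median, with an allowance of 1.0 kcal/mol, as an estimate of the barrier at ωB97M-V/def2-TZVP: for eight of ten or more of the counted steps the allowance was enough. Taken as it is, this step's barrier at B3LYP-D3(BJ)/def2-SVP misses the one at ωB97M-V/def2-TZVP by 1.4 kcal/mol; the sum with the median is 3.5 kcal/mol, 0.4 kcal/mol the distance left: within the allowance. This step is one of the 53 steps counted.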